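`C[C:9](C)([S@@+:5](c1cccc(F)c1)[CH2-:6])[CH3:2]`

Sulfur S5 in `C[C:9](C)([S@@+:5](c1cccc(F)c1)[CH2-:6])[CH3:2]` carries a benzene ring with a fluorine meta to it, a bare methylene carbon C6, and C9, a carbon bearing three methyl groups. One of those methyl carbons is labelled C2, and one of its hydrogens is named H2. The whole step as drawn is `C[C:9](C)([S@@+:5](c1cccc(F)c1)[CH2-:6])[CH3:2]>>Fc1cccc([S:5][CH3:6])c1.C[C:9](C)=[CH2:2]`. As drawn, from left to right, this step is an alpha',beta elimination of a free sulfonium ylide over five centres, the ylide carbon taking the beta hydrogen, giving an alkene and a sulfide.

The left side is one molecule, the ylide, with a formal plus charge on S5 and a formal minus charge on C6, and with sulfur drawn in one defined configuration. The right side is two neutral molecules. One is the sulfide `[CH3:6][S:5]c1cccc(F)c1`, in which S5 carries the fluorinated ring and a methyl group made up of C6, its two hydrogens and H2. The other is the alkene `[CH2:2]=[C:9](C)C`, in which C9 carries two methyl groups and a double bond to C2, a methylene end. H2-C6 is the new bond. H2-C2 breaks, with H2 passing from C2 to C6. C9-S5 breaks as well, and this parts the sulfide from the alkene. C2-C9 rises to a double bond.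

Electronic energies in the gas phase are used throughout; both levels are run on one set of geometries, from B3LYP-D3(BJ)/def2-SVP; by reaction energy is meant the difference between the separate, relaxed molecules of the two sides. From B3LYP-D3(BJ)/def2-SVP to B3LYP-D3(BJ)/def2-TZVP this step's reaction energy goes from -33.5 kcal/mol to -32.1 kcal/mol: the reaction energy shifts by +1.4 kcal/mol. Over 62 counted steps of this class, the median shift is +1.6 kcal/mol and eight of ten fall between +0.6 kcal/mol and +2.6 kcal/mol; this step, one of those counted, lies inside that span. Given a further step of the class, the class's rule gives that step's reaction energy at B3LYP-D3(BJ)/def2-TZVP as the one at B3LYP-D3(BJ)/def2-SVP plus 1.6 kcal/mol, with a margin of 1.0 kcal/mol (how far that span reaches from its median); what the margin covers is the shift's spread among the counted steps, not the error of either level; a margin of more than half the median (1.0 kcal/mol on 1.6 kcal/mol) leaves the sign of the shift settled in eight cases of ten and its size open between +0.6 kcal/mol and +2.6 kcal/mol: what carries over is which way, not how far. Worked on this step, -33.5 kcal/mol plus 1.6 kcal/mol makes -31.9 kcal/mol, where B3LYP-D3(BJ)/def2-TZVP gives -32.1 kcal/mol, a gap of 0.2 kcal/mol, inside the margin; without the median shift the two values lie 1.4 kcal/mol apart.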